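The reactant end of the path holds an open-chain molecule, and the reaction to follow is `CC(C)c1ccc(/[N:4]=[C:6](\C)[N:3]=[N+:2]=[N-:8])cc1>>CC(C)c1ccc(-[n:4]2[c:6](C)[n:3][n:2][n:8]2)cc1`. The step drawn here, read from left to right, is an azide-tetrazole ring closure.

In the reactant, C6 carries a methyl group and is joined to N4 by a double bond and to N3 by a single bond. N4 carries a benzene ring with an isopropyl group in the para position. From N3 runs the azide chain of three nitrogen atoms, N3, N2 and N8, drawn with a formal positive charge on N2 and a formal negative charge on N8. N8 stands at the open end of this chain, and the structure has no bond between N8 and N4.

The product carries a five-membered ring of four nitrogen atoms and one carbon atom. Going round this ring, the atoms are N4, C6, N3, N2 and N8, and N8 is bonded back to N4. The benzene ring stays on N4 and the methyl group stays on C6, on both sides of the arrow. One bond forms, N4-N8, and no bond breaks. Bond orders are Wiberg bond orders in the IAO basis. By these orders C6-N3 goes up, while N4-C6 and N2-N8 go down.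

Barriers are counted from the minimum at the reactant end of the path; unless something else is named they are given in electronic energy, in the gas phase, at B3LYP-D3(BJ)/def2-SVP. The pair to watch along the path is N4 and N8, the two atoms of the one bond that forms. 25% into the stretch of the path in which the bonds change, the electronic energy at B3LYP-D3(BJ)/def2-SVP in the gas phase stands at 13.6 kcal/mol above the minimum at the reactant end of the path; N4-N8 is 2.26 Å long (bond order 0.25).

Where does the transition state lie? The transition state lies at 33% of the stretch of the path in which the bonds change. How high does it stand? The climb comes out as a barrier of 13.9 kcal/mol in electronic energy above the minimum at the reactant end of the path at B3LYP-D3(BJ)/def2-SVP in the gas phase. Right beside it stands a barrier of 14.6 kcal/mol in electronic energy above the minimum at the reactant end of the path at ωB97M-V/def2-TZVP//B3LYP-D3(BJ)/def2-SVP in the gas phase. How far have the bond changes come at this saddle point? Judged by how far the bond changes have come, the transition state is early. In how many stages do the bonds change? Along the path the bonds change in one stage. At which point does the new ring bond reach the middle of its change? N4-N8 reaches half of its change at 58% of the stretch of the path in which the bonds change.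

The bond to read once more is N4-N8, the link that completes the five-membered ring. 99% into the stretch of the path in which the bonds change, the electronic energy at B3LYP-D3(BJ)/def2-SVP in the gas phase stands at 6.7 kcal/mol below the minimum at the reactant end of the path; N4-N8 is 1.43 Å long (bond order 1.11). The point at 99% of that stretch is not the path's end: its energy stands 5.8 kcal/mol above the minimum at the product end of the path. The step has a reaction energy in electronic energy between the minima at the two ends of the path at B3LYP-D3(BJ)/def2-SVP in the gas phase that comes to -12.5 kcal/mol.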